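What sits on and next to the reacting atoms of `CCC/[C:2]([CH-:9][N+:4]#[C:5]C)=[N:1]\C>>CCC[c:2]1[cH:9][n:4][c:5](C)[n:1]1C`? A methyl group sits on N1, and a second methyl group sits on C5. C2 carries a propyl group, and C9, bonded to both C2 and N4, carries one hydrogen.

As drawn, from left to right, this step is a ring closure of a C-imidoyl nitrile ylide to an imidazole.

What is each molecule? The reactant is an open chain: C2 is double-bonded to N1, C9 holds a formal negative charge, N4 holds a formal positive charge, and N4 is triple-bonded to C5. The product is an imidazole, a five-membered ring with two nitrogens and no formal charge.

Which bonds are new, and which are gone? One bond is new on the product side: C5-N1, which closes the ring. No bond between two labelled atoms is gone.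

What becomes of the bonds that remain? In a drawing of the imidazole with localised double bonds, C9-C2 rises to a double bond and C2-N1 drops to a single bond. C5-N4, triple in the ylide, drops to a double bond. N1 now has three bonds to carbon.

The energies are electronic, in the gas phase; the geometries come from B3LYP-D3(BJ)/def2-SVP and stay the same at both levels; by reaction energy is meant the difference between the reactant and the product, each at its lowest located minimum.

From B3LYP-D3(BJ)/def2-SVP to ωB97M-V/def2-TZVP this step's reaction energy goes from -61.4 kcal/mol to -68.0 kcal/mol: a shift of -6.6 kcal/mol.

Within the class, over 43 counted steps, the median shift is -6.6 kcal/mol, with eight of ten between -7.4 kcal/mol and -6.0 kcal/mol; this step is among those counted and lies inside that span.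

With a further step of this class in hand, its reaction energy at B3LYP-D3(BJ)/def2-SVP less 6.6 kcal/mol stands for the one at ωB97M-V/def2-TZVP, allowing 0.8 kcal/mol (how far that span reaches from its median); such a margin covers the move from one level to the other and says nothing of the error left at the second.

On this step -61.4 kcal/mol less 6.6 kcal/mol gives -68.0 kcal/mol, which is the value computed at ωB97M-V/def2-TZVP to the tenth.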